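`FC(F)(F)[C:8]#[N+:5][S-:3].CC(C)(C)[C:2]#[CH:1]>>CC(C)(C)[c:2]1[c:8](C(F)(F)F)[n:5][s:3][cH:1]1`

`C[C:8]#[N+:5][S-:3].CC(C)(C)[C:2]#[CH:1]>>CC(C)(C)[c:2]1[c:8](C)[n:5][s:3][cH:1]1`

As drawn, from left to right, either reaction is a 1,3-dipolar cycloaddition of a nitrile sulfide to an alkyne.

The trifluoromethyl member and the methyl member differ at one place, the group on C8: a trifluoromethyl group in the trifluoromethyl member, a methyl group in the methyl member. In each member the nitrile sulfide reacts through the row of atoms C8, N5 and S3. C8 is triply bonded to N5, N5 carries a formal positive charge, and S3, bound to N5, carries a formal negative charge. The other molecule, the same in both members, is tert-butylacetylene, a terminal alkyne: C1 bears a hydrogen, C2 bears the tert-butyl group, and C2-C1 is a triple bond. Two bonds form, C8-C2 and S3-C1, and no bond breaks. C8-N5 and C2-C1, both triple as drawn, end up as bonds of the new ring. The changed group sits directly on C8, an atom that gains a bond, and the tert-butyl group sits on C2, at the other end of that new bond. Each product is an isothiazole, a five-membered ring of C1, C2, C8, N5 and S3, with its one ring hydrogen on C1.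

A barrier means, for both members, the height above the separated molecules; the kind of energy and the level stay the same throughout: electronic energy, at B3LYP-D3(BJ)/def2-SVP; two barriers that lie 1.0 kcal/mol or less apart count as too close to call; the geometries come from the gas phase for both media. The barriers in the gas phase are 6.4 kcal/mol for the trifluoromethyl member and 12.2 kcal/mol for the methyl member, a gap of 5.8 kcal/mol with the trifluoromethyl member as the lower. The trifluoromethyl member comes to a barrier of 7.5 kcal/mol in a conductor-like polarizable continuum model of toluene, the methyl member to one of 14.2 kcal/mol: the trifluoromethyl member has the lower barrier, by 6.7 kcal/mol. Going from the gas phase to the conductor-like model of toluene, the barrier of the trifluoromethyl member moves by +1.1 kcal/mol, that of the methyl member by +2.0 kcal/mol; taken as the methyl member's barrier less the trifluoromethyl member's, the gap is +5.8 kcal/mol in the gas phase and +6.7 kcal/mol in the conductor-like model of toluene, a move of 0.9 kcal/mol. Taking the counted pairs of the class together, 343 pairs of 273 reactions, barriers move by 1.2 kcal/mol in the median, gaps by 0.1 kcal/mol, each taken without its sign; in eight of ten pairs the gap moves by 0.3 kcal/mol at most; the order that is called in the gas phase, in 116 pairs, stands in the conductor-like model of toluene in 105, is turned round in none and is too close to call in 11; this pair is among those counted. As for a further pair of this class, take the gap in the gas phase as the estimate of the gap in the conductor-like model of toluene, usually to within 0.3 kcal/mol; the barriers themselves move at least twice as far: 1.2 kcal/mol in the median against 0.1 kcal/mol; none of these numbers says how accurate the continuum model is. The gap of this pair moves by 0.9 kcal/mol, which lies beyond the 0.3 kcal/mol that covers eight cases of ten; the trifluoromethyl member has the lower barrier in the gas phase and in the conductor-like model of toluene alike: the order holds.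

How often such an estimate holds was counted on some computed cases of the class; for further cases it may hold less often.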